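In `[N-:6]=[N+:3]=[O:2].CC(C)[C:4](C)=[CH2:1]>>CC(C)[C@@:4]1(C)[O:2][N:3]=[N:6][CH2:1]1`, C4 carries a methyl group and an isopropyl group, while C1, at the other end of the double bond, is a methylene end. As drawn, from left to right, this step is a 1,3-dipolar cycloaddition of nitrous oxide to an alkene. The left side holds two molecules: nitrous oxide, a chain with N6 at one end bearing the negative formal charge, N3 in the middle bearing the positive one, and O2 at the other end; and the branched alkene with its C4-C1 double bond. The right side holds one molecule, a five-membered ring of O2, N3, N6, C1 and C4, with no formal charges. Two bonds are new on the product side: O2-C4 and N6-C1. O2-N3 drops to a single bond, and C4-C1 drops to a single bond. C4 now bears four different groups and is drawn with one definite configuration. A reaction energy is the difference between the separate, relaxed molecules of the two sides; all energies are electronic energies in the gas phase; the two levels differ in how the energy is computed, not in the structures: the geometries are those of B3LYP-D3(BJ)/def2-SVP. From B3LYP-D3(BJ)/def2-SVP to B3LYP-D3(BJ)/def2-TZVP this step's reaction energy goes from -10.3 kcal/mol to -5.9 kcal/mol, a shift of +4.4 kcal/mol. Over 284 counted steps of this class, the same change of level shifts the reaction energy by +4.0 kcal/mol in the median, by +3.4 kcal/mol to +4.7 kcal/mol in eight of ten; among those counted, this step lies inside that span. Given a further step of the class, its reaction energy at B3LYP-D3(BJ)/def2-SVP plus 4.0 kcal/mol stands for the one at B3LYP-D3(BJ)/def2-TZVP, give or take 0.7 kcal/mol, as far as that span reaches from the median; the margin tells how well the one level can stand in for the other in this class, not how accurate either is. Worked on this step, -10.3 kcal/mol plus 4.0 kcal/mol makes -6.3 kcal/mol; the calculation at B3LYP-D3(BJ)/def2-TZVP has -5.9 kcal/mol, 0.4 kcal/mol away, inside the margin; without the median shift the two values lie 4.4 kcal/mol apart.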